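Before any calculation, the forecaster in this case had the structures, the bonds that change, the level of theory and the medium; it had no energy, no length and no charge from the calculation. The reaction as drawn is `CC(C#N)[CH:6]=[CH2:3].C[C-:4]=[NH2+:5]>>[H]/[N:5]=[C:4](\C)[CH2:3][CH2:6]C(C)C#N`. Here partner A is `C[C-:4]=[NH2+:5]`, which bears H5, C4 and N5, and partner B is `[CH2:3]=[CH:6]C(C)C#N`, which bears C3 and C6. In partner A, C4 carries the formal negative charge and N5 the formal positive charge, with H5 on N5. Partner B is a terminal alkene: C3 is the unsubstituted end, and C6 bears a carbon that holds a methyl group and the cyano group. The drawing shows that the C3-C4 bond forms, that the C6-H5 bond forms and that the N5-H5 bond breaks, while C6-C3 drops to a single bond. The product has a carbon-nitrogen double bond and no formal charge on any atom.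

The forecaster reasoned that partner A would be a strong nucleophile at C4. The forecaster assumed that the cyano group would stand out of conjugation with the alkene. It judged the alkene to be essentially unactivated. The forecaster inferred that carbon-carbon bond formation should lead and that proton transfer should lag. It expected C3-C4 to be still open at the transition state, and it expected the N5-H5 bond to be stretched only in part. The forecaster judged the overall position to be central, with both processes partial. The forecaster reasoned from the unactivated alkene and the reactive partner A to a definite figure for the barrier above the separated molecules.

The calculation takes these questions one at a time, and the geometry comes first. The optimised structure between the two sides has a single imaginary frequency of 325i cm-1, and in that motion C6-H5 makes up 67% of the stretching of the three forming and breaking bonds in the imaginary mode. C3-C4 makes up 26% of the stretching of the three forming and breaking bonds in the imaginary mode, and N5-H5 makes up 7% of the stretching of the three forming and breaking bonds in the imaginary mode. For the carbon-carbon contact, the calculation has C3-C4 at 2.16 Å at the transition state, and the forecast of 2.15 Å for C3-C4 is 0.01 Å shorter than the calculated value and counts as a hit. The bond that carries the proton goes from N5-H5 at 1.02 Å at the reactant end of the path to N5-H5 at 1.10 Å at the transition state. The forecast of 1.20 Å for N5-H5 is 0.10 Å longer than the calculated value and counts as a hit. The carbon that receives the proton stands at C6-H5 at 1.80 Å, against C6-H5 at 1.10 Å at the product end of the path.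

What this geometry costs in energy is the next question. Energies are given in electronic energy at ωB97M-V/def2-TZVP//B3LYP-D3(BJ)/def2-SVP in the gas phase, unless something else is named, and a barrier is counted from the separated molecules. For the two partners in that shape, the 8.6 kcal/mol of electronic energy to distort partner A, the 9.1 kcal/mol of electronic energy to distort partner B and the electronic interaction energy of -13.4 kcal/mol between them add up to the barrier of 4.3 kcal/mol in electronic energy above the separated molecules at B3LYP-D3(BJ)/def2-SVP in the gas phase. The electronic distortion energy of partner A at B3LYP-D3(BJ)/def2-SVP in the gas phase, 8.6 kcal/mol, and that of partner B, 9.1 kcal/mol, are about the same. Across the three treatments, the barrier in electronic energy above the separated molecules in the gas phase, always with the saddle point and the minima on both sides as optimised at B3LYP-D3(BJ)/def2-SVP, comes to 4.3 kcal/mol at B3LYP-D3(BJ)/def2-SVP, 10.5 kcal/mol at M06-2X/def2-TZVP and 11.4 kcal/mol at ωB97M-V/def2-TZVP. The blind forecast of 20.0 kcal/mol for the barrier in electronic energy above the separated molecules at ωB97M-V/def2-TZVP//B3LYP-D3(BJ)/def2-SVP in the gas phase lies 8.6 kcal/mol over the calculated value.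

There remains the matter of how far the bonds have come, and by bond order is meant the Wiberg bond order in the IAO basis, by charge the IAO charge, at B3LYP-D3(BJ)/def2-SVP. Along the path the bonds change in one stage. The two forming bonds show a C3-C4 bond order of 0.41 at the transition state and a C6-H5 bond order of 0.17. On the other side stand an N5-H5 bond order of 0.71 and a C6-C3 bond order of 1.51. C3-C4 stands at 41% of its change in bond order, while C6-H5 stands at 17% of its change in bond order and N5-H5 stands at 20% of its change in bond order. Along the path N5-H5 and C6-H5 change together. C3-C4 is further along than C6-H5 at the transition state, and at the transition state, N5-H5 is less advanced than C3-C4. The calculation assigns a synchronicity of 0.72 at the transition state. Between the two molecules, partner A has given up 0.26 e of charge at the transition state, and partner B has taken up 0.26 e of charge at the transition state. The three forming and breaking bonds have made 26% of their change in bond order on average at the transition state. The blind forecast that the transition state would be central does not hold: the saddle point is early.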